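I start with what is drawn. One molecule is `CC(=O)[C:7]#[N+:2][O-:4]`. Its C7 carries an acetyl group on one side and is triply bonded to N2 on the other. N2 has a formal positive charge, and O4 next to it a formal negative one. The other molecule is `c1csc([CH:6]=[CH2:3])n1`. Its C6 is attached to a thiazole ring, at the ring carbon between sulfur and nitrogen. C3 is the unsubstituted methylene end of the vinyl group.

Now the product, `CC(=O)[C:7]1=[N:2][O:4][CH2:3][C@@H:6]1c1nccs1`. I compare it atom by atom. C7-C6 forms. O4-C3 forms. That makes two new bonds, and they close a ring. I walk round it: C7, N2, O4, C3, C6 and back to C7. The reacting atoms form a ring of five atoms at the transition state. C7-N2 drops to a double bond. C6-C3 drops to a single bond. The formal charges on N2 and O4 are gone in the product. C6 ends up as a stereocentre bearing the thiazole, next to the carbon with the acetyl group.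

So I have the step. How high is its barrier? And is that one number, or does it depend on how I ask? I fix a convention before I quote anything: the level is ωB97M-V/def2-TZVP//B3LYP-D3(BJ)/def2-SVP in the gas phase and the energies are given in electronic energy, unless something else is named; a barrier is counted from the separated molecules.

For this saddle point the calculation finds a barrier in electronic energy above the separated molecules at ωB97M-V/def2-TZVP//B3LYP-D3(BJ)/def2-SVP in the gas phase that comes to 11.4 kcal/mol.

What do the other levels give on the same geometries? Side by side, on the geometries optimised at B3LYP-D3(BJ)/def2-SVP, the saddle point's and those of the minima on both sides, the barrier in electronic energy above the separated molecules in the gas phase comes to 6.7 kcal/mol at B3LYP-D3(BJ)/def2-SVP, 5.1 kcal/mol at B3LYP-D3(BJ)/6-31G(d), 12.2 kcal/mol at M06-2X/6-311+G(d,p), 9.6 kcal/mol at PBE0-D3(BJ)/def2-TZVP and 11.4 kcal/mol at ωB97M-V/def2-TZVP.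

Next I take each shift against the geometry's own level. To begin, in electronic energy in the gas phase, the change from B3LYP-D3(BJ)/def2-SVP to B3LYP-D3(BJ)/6-31G(d)//B3LYP-D3(BJ)/def2-SVP lowers the barrier, counted from the separated molecules, by 1.6 kcal/mol. Then in electronic energy in the gas phase, the change from B3LYP-D3(BJ)/def2-SVP to M06-2X/6-311+G(d,p)//B3LYP-D3(BJ)/def2-SVP raises the barrier, counted from the separated molecules, by 5.6 kcal/mol. And in electronic energy in the gas phase, the change from B3LYP-D3(BJ)/def2-SVP to PBE0-D3(BJ)/def2-TZVP//B3LYP-D3(BJ)/def2-SVP raises the barrier, counted from the separated molecules, by 2.9 kcal/mol.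

What does a surrounding medium do to the same barrier? I take the continuum models one at a time. By the computed energies, going from the gas phase to a conductor-like polarizable continuum model of acetonitrile at B3LYP-D3(BJ)/def2-SVP, in electronic energy, raises the barrier, counted from the separated molecules, by 1.9 kcal/mol. With the other model of the same solvent, going from the gas phase to the SMD (solvation model based on density) continuum model of acetonitrile at B3LYP-D3(BJ)/def2-SVP, in electronic energy, raises the barrier, counted from the separated molecules, by 1.8 kcal/mol. For toluene, going from the gas phase to the SMD (solvation model based on density) continuum model of toluene at B3LYP-D3(BJ)/def2-SVP, in electronic energy, raises the barrier, counted from the separated molecules, by 1.6 kcal/mol.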